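The ethyl member: `CC(C)/[CH:5]=[S+:3]/[O-:2].CC[C:8](C)=[CH2:1]>>CC[C@@:8]1(C)[O:2][S:3][C@@H:5](C(C)C)[CH2:1]1`. The 2-furyl member: `CC(C)/[CH:5]=[S+:3]/[O-:2].C[C:8](c1ccco1)=[CH2:1]>>CC(C)[C@@H:5]1[S:3][O:2][C@:8](C)(c2ccco2)[CH2:1]1`. One class holds both reactions shown: taken from left to right as drawn, either one is a 1,3-dipolar cycloaddition of a sulfine (a thiocarbonyl oxide) to an alkene.

One change separates the two drawings: the group on C8, an ethyl group in the ethyl member and a 2-furyl group in the 2-furyl member. Left-hand side, in both members: two separate molecules. One is the sulfine, with C5 doubly bonded to S3, S3 bonded to O2, a formal plus charge on S3 and a formal minus charge on O2; C5 carries an isopropyl group. The other is the alkene, with a double bond C1-C8, where C1 is the methylene end and C8 carries a methyl group and the varied group. Right-hand side: one molecule with a five-membered ring, running O2, S3, C5, C1, C8 and back to O2, with no formal charges. New bonds: C5-C1 and O2-C8. C5-S3 drops to a single bond, and C1-C8 drops to a single bond. The varied group sits directly on C8 on each side, an atom whose bonds change: on the left an alkene carbon, on the right the ring carbon that holds O2.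

Neither the kind of energy nor the medium changes: each number is an electronic reaction energy in the gas phase; both reaction energies are defined alike: the difference between the separate, relaxed molecules of the two sides, with the left-hand side subtracted; two reaction energies within 1.0 kcal/mol of each other are too close to call; otherwise the more negative one is named as the lower; structures are not part of the comparison: reactants and products are those optimised at B3LYP-D3(BJ)/def2-SVP for both levels. At M06-2X/def2-TZVP, -38.4 kcal/mol is computed as the reaction energy of the ethyl member, -33.5 kcal/mol as that of the 2-furyl member, so that the ethyl member lies 4.9 kcal/mol lower. Taken at ωB97M-V/def2-TZVP, the reaction energy is -38.2 kcal/mol in the ethyl member's case and -34.0 kcal/mol in the 2-furyl member's, so that the ethyl member lies 4.2 kcal/mol lower. Run the 2-furyl member's reaction forwards and the ethyl member's backwards, on paper: the energy of that exchange is the 2-furyl member's reaction energy less the ethyl member's. The step from M06-2X/def2-TZVP to ωB97M-V/def2-TZVP changes the reaction energy of the ethyl member by +0.2 kcal/mol and that of the 2-furyl member by -0.5 kcal/mol; with its sign, the difference is +4.9 kcal/mol before and +4.2 kcal/mol after the change, 0.7 kcal/mol apart. In this class, where 480 pairs of 376 reactions are counted, the median shift of a reaction energy is 0.6 kcal/mol in size, the median change of a difference 0.3 kcal/mol; eight in ten differences change by 0.7 kcal/mol or less; ranking is possible at M06-2X/def2-TZVP for 354 pairs: at ωB97M-V/def2-TZVP the ranking comes out the same in 334, opposite in none, too close to call in 20; that count includes this pair. If the pair is a new one of this class, the difference at ωB97M-V/def2-TZVP can be put equal to the one at M06-2X/def2-TZVP, a rule that is off by 0.7 kcal/mol or less eight times out of ten; the lower member stays the lower in 334 of 354 pairs that can be ranked; for a single reaction energy the median shift is 0.6 kcal/mol, two times the difference's 0.3 kcal/mol or more; the accuracy of either level is not what these counts test. Carried over unchanged, this pair's difference would be off by 0.7 kcal/mol, within the 0.7 kcal/mol allowed; the ranking is the same both times: the ethyl member lies lower at M06-2X/def2-TZVP and at ωB97M-V/def2-TZVP.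

How often such an estimate holds was counted on some computed cases of the class; for further cases it may hold less often.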